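`CC[C:4]#[N+:9][CH2-:3].CCC[C:6]#[N:1]>>CCC[C:6]1=[N:1][CH2:3][N:9]=[C:4]1CC`

`[CH:4]#[N+:9][CH2-:3].CCC[C:6]#[N:1]>>CCC[C:6]1=[N:1][CH2:3][N:9]=[CH:4]1`

One class holds both reactions shown: taken from left to right as drawn, either one is a 1,3-dipolar cycloaddition of a nitrile ylide to a cyano group.

Same in both: the cyano compound on the left, with its propyl chain on C6 and the triple bond C6-N1, and the ylide chain C4, N9, C3, drawn with a positive N9 and a negative methylene carbon C3. Each left-hand side is two separate molecules. Each right-hand side is a single molecule with a five-membered ring. Reading round that ring: C6, N1, C3, N9, C4, and back to C6. Two bonds form, alike in both reactions: C4-C6 and C3-N1. No pair of atoms bonded on the left ends up unbonded on the right. C6-N1 is triple on the left and double on the right, and the triple bond between N9 and C4 is likewise a double bond on the right. The formal charges on N9 and C3 are gone from the right-hand side, which is drawn neutral.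

The one changed group sits on C4: the ethyl member has an ethyl group there, the hydrogen member a hydrogen. That places it directly on an atom whose bonds change, on both sides: on the left C4 is one carbon end of the ylide, on the right a ring atom bonded to C6 and N9.

Structures are not part of the comparison: reactants and products are those optimised at B3LYP-D3(BJ)/def2-SVP for both levels; a reaction energy is, for both members, the difference between the separate, relaxed molecules of the two sides, left-hand side subtracted from right-hand side; which member has the lower, that is the more negative, reaction energy is said only for differences above 1.0 kcal/mol; gas phase and electronic energy are common to the four reaction energies.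

At M06-2X/def2-TZVP, -60.4 kcal/mol is computed as the reaction energy of the ethyl member, -58.7 kcal/mol as that of the hydrogen member; the two differ by 1.7 kcal/mol, with the ethyl member the lower.

The reaction energies at ωB97M-V/def2-TZVP are -64.4 kcal/mol (the ethyl member) and -62.3 kcal/mol (the hydrogen member): the ethyl member is lower in reaction energy by 2.1 kcal/mol.

The hydrogen member's reaction energy less the ethyl member's equals the energy of an exchange on paper, in which the hydrogen member's reaction runs forwards and the ethyl member's backwards.

The shifts from M06-2X/def2-TZVP to ωB97M-V/def2-TZVP are -4.0 kcal/mol (the ethyl member) and -3.6 kcal/mol (the hydrogen member); that takes the difference from +1.7 kcal/mol to +2.1 kcal/mol: a change of 0.4 kcal/mol.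

For 38 pairs from 30 reactions of the class, the median shift of a reaction energy is 3.9 kcal/mol in size, the median change of a difference 0.5 kcal/mol; eight in ten differences change by 0.6 kcal/mol or less; 24 pairs can be ranked at M06-2X/def2-TZVP, and at ωB97M-V/def2-TZVP the ranking is unchanged in 23, reversed in none and lost, as too close, in 1; this pair is part of that count.

For one more pair from the class, the difference at ωB97M-V/def2-TZVP can be put equal to the one at M06-2X/def2-TZVP, a rule that is off by 0.6 kcal/mol or less eight times out of ten; the lower member stays the lower in 23 of 24 pairs that can be ranked; the 0.5 kcal/mol of a difference compares with 3.9 kcal/mol for a reaction energy on its own: at least double; what is measured is the change of level, not the error of either level.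

In this pair the difference changes by 0.4 kcal/mol, within the rule's 0.6 kcal/mol; the ranking is the same both times: the ethyl member lies lower at M06-2X/def2-TZVP and at ωB97M-V/def2-TZVP.

How often such an estimate holds was counted on some computed cases of the class; for further cases it may hold less often.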